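Notes to self, one step to keep straight. Start at the reactant end, with the reaction as drawn: `CC[C@@:3]1(C)[CH:7]=[CH:5][C:1]1=O>>CC/[C:3](C)=[CH:7]/[CH:5]=[C:1]=O`. The step drawn here, read from left to right, is an electrocyclic ring opening of a cyclobutenone to a vinylketene.

Left of the arrow sits a four-membered ring with a carbonyl group in it. Read the ring atom by atom. C1 is the carbonyl carbon and carries the oxygen. Next to it stands C5, which carries one hydrogen and is joined to C7 by the ring double bond. C7 also carries one hydrogen and is joined to C3. C3 is the stereocentre: it bears a methyl group and an ethyl group, and it closes the ring by its single bond to C1. Right of the arrow there is no ring: an open chain runs from C3 through C7 and C5 to C1, and the oxygen stays on C1. The methyl and ethyl groups stay on C3 as well.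

Now compare the two sides bond by bond. C1-C3 breaks, and it is the one bond drawn as lost. No new bond appears between atoms that were apart on the left. C5-C7 drops to a single bond. C1-C5 rises to a double bond. C7-C3 rises to a double bond. So C1 ends up with two double bonds, one to C5 and one to the oxygen.

Ground rules for the numbers: unless something else is named, an energy here is an electronic energy at B3LYP-D3(BJ)/def2-SVP in the gas phase and a barrier is counted from the minimum at the reactant end of the path. As for the bonds, the bond orders are of Wiberg's kind, in the IAO basis and the charges are IAO charges. The path has a single stage.

How far along the stretch of changing bonds does C1-C3 reach its midpoint? C1-C3 is half changed at 53% of the stretch of the path in which the bonds change. Where does the transition state lie? The transition state comes at 58% of that stretch. How far has the bond change come at that point? Judged by how far the bond change has come at the transition state, 57% (under 40% early, over 60% late), the transition state is central; the per cent of the stretch says where it lies on the way, which is another measure.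

Look at C1-C3 at the saddle: 58% into the stretch of the path in which the bonds change, the electronic energy at B3LYP-D3(BJ)/def2-SVP in the gas phase stands at 27.9 kcal/mol above the minimum at the reactant end of the path; C1-C3 is 2.10 Å long (bond order 0.41). How high is the barrier? The calculation gives a 27.9 kcal/mol barrier in electronic energy above the minimum at the reactant end of the path at B3LYP-D3(BJ)/def2-SVP in the gas phase. Right beside it stands a 31.3 kcal/mol barrier in electronic energy above the minimum at the reactant end of the path at ωB97M-V/def2-TZVP//B3LYP-D3(BJ)/def2-SVP in the gas phase.

Then C1-C3 once more: 99% into the stretch of the path in which the bonds change, the electronic energy at B3LYP-D3(BJ)/def2-SVP in the gas phase stands at 15.2 kcal/mol above the minimum at the reactant end of the path; C1-C3 is 2.46 Å long (bond order 0.11). The path goes on beyond the point at 99% of that stretch: the energy there is still 20.7 kcal/mol above the minimum at the product end of the path. For the whole step, the calculation has a reaction energy of -5.5 kcal/mol in electronic energy between the minima at the two ends of the path at B3LYP-D3(BJ)/def2-SVP in the gas phase.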